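A: For `C/[N+:6]([CH2-:3])=[CH:7]\[C:1](C)=O.CC[C:8]#[CH:9]>>CC[C:8]1=[CH:9][CH2:3][N:6](C)[C@H:7]1[C:1](C)=O`, how high is the barrier, and how far does that number differ from one level of theory to another?

B: Two bonds have to be made, C7-C8 and C3-C9, and neither is there in the reactants. Look at the two partners. In `[CH2-:3]/[N+:6](C)=[CH:7]/[C:1](C)=O`, C3 is a methylene end with a formal negative charge, N6 carries the positive charge and a methyl group, and C7 carries the carbonyl group whose carbon is C1. In `[CH:9]#[C:8]CC`, C8 holds the ethyl group and C9 is the terminal carbon of the triple bond. C7 meets C8, C3 meets C9, N6-C7 drops to a single bond, and C8-C9 drops to a double bond. The drawn product `CC[C:8]1=[CH:9][CH2:3][N:6](C)[C@H:7]1[C:1](C)=O` has a five-membered ring of N6, C3, C9, C8 and C7.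

The step drawn here, read from left to right, is a 1,3-dipolar cycloaddition of an azomethine ylide to an alkyne.

The saddle point and the minima on both sides were optimised at B3LYP-D3(BJ)/def2-SVP, and in the transition state there the C1 carbonyl group is s-cis to the reacting N6-C7 double bond. Each of the other two levels is a single point on those structures. Two questions stay open. What does a change of level do to the barrier? And what number stands at each level?

What follows is electronic energy at B3LYP-D3(BJ)/def2-SVP in the gas phase wherever nothing else is named, with each barrier counted from the separated molecules.

Take the shifts ahead of the barriers themselves, one level at a time. With B3LYP-D3(BJ)/def2-SVP as the reference, B3LYP/def2-SVP//B3LYP-D3(BJ)/def2-SVP gives a barrier, counted from the separated molecules, that is 8.2 kcal/mol higher, in electronic energy in the gas phase. Now the remaining single-point level. With B3LYP-D3(BJ)/def2-SVP as the reference, ωB97X-D/def2-SVP//B3LYP-D3(BJ)/def2-SVP gives a barrier, counted from the separated molecules, that is 1.9 kcal/mol higher, in electronic energy in the gas phase.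

And the barriers themselves? Keeping the structures of the saddle point and of the minima on both sides as B3LYP-D3(BJ)/def2-SVP gave them, the barrier in electronic energy above the separated molecules in the gas phase is 2.1 kcal/mol at B3LYP-D3(BJ)/def2-SVP, 10.3 kcal/mol at B3LYP/def2-SVP and 4.0 kcal/mol at ωB97X-D/def2-SVP.

What about the two ends of the step, in the same order of levels? The step as drawn has a reaction energy of -71.9 kcal/mol between the separate, relaxed molecules of the two sides, in electronic energy at B3LYP-D3(BJ)/def2-SVP in the gas phase. Next comes a reaction energy of -63.5 kcal/mol between the separate, relaxed molecules of the two sides, in electronic energy at B3LYP/def2-SVP//B3LYP-D3(BJ)/def2-SVP in the gas phase. The remaining entry is a reaction energy of -81.6 kcal/mol between the separate, relaxed molecules of the two sides, in electronic energy at ωB97X-D/def2-SVP//B3LYP-D3(BJ)/def2-SVP in the gas phase. Outside that comparison, ωB97M-V/def2-TZVP, which benchmarks usually find more accurate, gives this step a reaction energy of -75.4 kcal/mol on the same geometries. ωB97M-V/def2-TZVP also gives this step a barrier of 5.4 kcal/mol, though there it is not clearly the better level.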